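Read off the drawing, `C[C:3](=O)[NH:9][CH:8]=[C:5](C)C` carries an acetyl group on nitrogen: the carbonyl carbon C3 bears a methyl group and the oxygen and is bonded to N9. N9 holds one hydrogen and is joined to C8, a carbon with one hydrogen of its own. C8 is doubly bonded to C5, and C5 bears two methyl groups. In the product `[H]/[N:9]=[CH:8]/[C:5](C)(C)[C:3](C)=O` the acetyl group stands on C5, which now has four carbon neighbours. The bond N9-C3 breaks and C3-C5 forms. N9-C8 rises to a double bond, and C5-C8 drops to a single bond. The hydrogen stays on N9 throughout. The reacting atoms C3, N9, C8 and C5 form a ring of four atoms at the transition state.

What would one say from these structures alone? The forecaster reasoned that a migration of an acyl group across three atoms through a four-membered arrangement should lack a favourable orbital pathway, and it expected the barrier to be high for that reason. The forecaster argued that the reactant should be well stabilised by delocalisation of the nitrogen lone pair. It reasoned that the product should give this up, so the step should cost energy and the transition state should lie late. The forecaster thought that C3 and C5 should stand too far apart for bonding at the outset. It therefore expected the acetyl group to come partly away from nitrogen before its capture at C5. The forecaster pictured a single transition state on a path that would nevertheless run in two stages, a loosening from nitrogen and then an attachment to carbon.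

Two conventions precede the numbers. For the energies, energies are given in electronic energy at B3LYP-D3(BJ)/def2-SVP in the gas phase, unless something else is named, and a barrier is counted from the minimum at the reactant end of the path. For the bonding, charges are IAO charges and bond orders are Wiberg bond orders in the IAO basis.

The path can now be followed from the reactant end, with attention on the distance from the carbonyl carbon to C5 and on the amide bond. On the climb, at 26% of the stretch of the path in which the bonds change the electronic energy at B3LYP-D3(BJ)/def2-SVP in the gas phase is 46.1 kcal/mol above the minimum at the reactant end of the path, with C3-C5 at 2.32 Å (bond order 0.12), N9-C3 at 1.45 Å (0.98). The next thing to locate is the top of the profile. In the calculation, the transition state lies at 53% of the stretch of the path in which the bonds change. Its place on the path: the blind forecast that the transition state would be late does not hold: judged by how far the bond changes have come, the transition state is central.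

How high is that top? The path's own level yields a 61.7 kcal/mol barrier in electronic energy above the minimum at the reactant end of the path at B3LYP-D3(BJ)/def2-SVP in the gas phase. A single-point energy on the same geometries puts beside it a 60.6 kcal/mol barrier in electronic energy above the minimum at the reactant end of the path at ωB97M-V/def2-TZVP//B3LYP-D3(BJ)/def2-SVP in the gas phase. The blind forecast of 48.0 kcal/mol for the barrier in electronic energy above the minimum at the reactant end of the path at B3LYP-D3(BJ)/def2-SVP in the gas phase came out 13.7 kcal/mol too low.

The sequence of the two bonds is the remaining question. For the new bond, C3-C5 reaches half of its change at 52% of the stretch of the path in which the bonds change. For the old one, N9-C3 reaches half of its change at 59% of that stretch. As to which goes before the other, the blind forecast that N9-C3 would change before C3-C5 along the path has the numbers leaning against it: they put C3-C5 ahead, though not by enough on every measure for a firm call. Regarding the profile as a whole, the forecast that the path would run in two stages does not hold: the path has a single stage.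

What remains is the product end, where the acetyl carbon and its two partners are to be inspected once more: at 99% of the stretch of the path in which the bonds change the electronic energy at B3LYP-D3(BJ)/def2-SVP in the gas phase is 28.1 kcal/mol above the minimum at the reactant end of the path, with C3-C5 at 1.61 Å (bond order 0.88), N9-C3 at 2.25 Å (0.07).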